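A: Take this step: `C(c1ccc(-[c:4]2[n:10][n:3][c:1]([n:7][n:11]2)C)cc1)(Nc1nc(=O)n(cc1)C/C=C\CO)=O.O([CH:8]=[CH2:9])C>>c1cc(C(Nc2ccn(C/C=C\CO)c(=O)n2)=O)ccc1[C@:4]12[N:11]=[N:7][C@:1](C)([N:3]=[N:10]1)[C@@H:8]([CH2:9]2)OC`.

The forecaster judged the ring of the substrate to be electron-poor and the methyl vinyl ether to be electron-rich. It reasoned that C1 and C4 would act as the two ends of a diene and that the alkene would act as the dienophile. The forecaster had the structures, the changing bonds, the method and the questions, and no number.

This is a cycloaddition of an alkene to a tetrazine, as far as the bicycle that still holds nitrogen.

B: What can be read off the drawing?

A: C1 carries the methyl group and C4 carries the aryl group. C8 carries the methoxy group and C9 is the methylene end. C4-C9 and C1-C8 form.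

B: Which alkene carbon did the forecaster expect to bond most strongly?

A: The forecaster reasoned that the methoxy group would donate into the alkene. It expected the largest orbital coefficient and the most negative charge on C9. The forecaster concluded that C9 should drive the bond formation.

B: And its partner?

A: The forecaster argued that C4 should be the more electrophilic ring carbon. It reasoned that the amide on the aryl ring would withdraw electrons from C4.

B: What did it expect at the other bond?

A: The forecaster thought the methyl group on C1 would donate weakly. It expected C8 to take on oxocarbenium-like positive character at the saddle point. The forecaster concluded that C4-C9 should be the shorter forming bond and that C1-C8 should be the longer one.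

B: And the height of the barrier?

A: The forecaster reasoned that the ring would have to pucker and that this should cost energy. It expected charge transfer from the methyl vinyl ether to pay part of that cost back. It assumed that an electronic energy counted from separated molecules would carry no entropy penalty and no zero-point correction.

B: What does the calculation give?

A: Both geometries and energies were obtained with OrbMol v2 (a neural network potential). The potential was built to copy ωB97M-V with def2-TZVPD. Energies and geometries both include a correction from a small network taught on related steps at the potential's target DFT level. Values are gas-phase electronic energy, measured from the separated molecules.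

B: Take C4-C9 in the transition structure.

A: The optimised structure shows a C4-C9 length of 2.00 Å at the transition state. The guess of 2.07 Å for C4-C9 proved 0.07 Å too long.

B: And C1-C8?

A: That same structure has C1-C8 of length 2.20 Å in the transition structure. The guess of 2.42 Å for C1-C8 lay 0.22 Å too long.

B: How far have the bonds changed at that point?

A: GFN2-xTB supplied the Wiberg bond orders and the charges. The saddle point pairs C4-C9 with a bond order of 0.41 at the saddle point with C1-C8 with a bond order of 0.25. The alkene carbons show C9-C8 with a bond order of 1.43. Inside the ring the computation gives N3-N10 with a bond order of 1.54 and N11-N7 with a bond order of 1.56.

B: What about the bicycle itself?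

A: It has C4-C9 measuring 1.55 Å at the product end and a C1-C8 distance of 1.56 Å in the path's last minimum. For the step as a whole the calculation gives an energy of reaction of -16.8 kcal/mol between the separate, relaxed molecules of both sides.

B: What is the barrier?

A: The step carries a barrier of 15.5 kcal/mol. The blind forecast of 9.0 kcal/mol for the barrier lay 6.5 kcal/mol too low. The barrier belongs to a single starting conformer.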